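What can be read off the structures before any number is asked for? The reactant `C[C:7]1=[C:6](O)[N:5](C)[C:2]1=O` is a ring of four atoms: C2, N5, C6 and C7. C2 carries a carbonyl oxygen outside the ring, N5 a methyl group, C6 a hydroxyl group and C7 a methyl group. C6 and C7 are drawn with a double bond between them inside the ring. The products are `C[N:5]=[C:2]=O` and `C[C:7]#[C:6]O`. Two ring bonds have to go: C2-C7 breaks and N5-C6 breaks. The two other ring bonds stay, one in each fragment. N5-C2 rises to a double bond, and C6-C7 rises to a triple bond. The reacting atoms form a ring of four atoms at the transition state.

What would one expect from this alone? The forecaster reasoned that both fragments should be poor in energy beside the ring, so the transition state should be late. It reasoned that an even cleavage of both bonds would be unfavourable, so the two bonds should change unevenly. The forecaster thought that stretching C2-C7 would leave positive character at C2 for the nitrogen lone pair to take up and, mistakenly, that the negative charge on C7 would spread through C6 to the hydroxyl oxygen, which is in fact a π donor and cannot accept that charge by resonance. Stretching N5-C6 would, in the forecaster's view, put an anion on the amide nitrogen, which it wrongly judged to be the poorer host (an amide nitrogen holds a negative charge better than a vinylic carbon such as C7). It therefore expected C2-C7 to change before N5-C6. The forecaster expected no resting place between the two cleavages, so the path should run in one stage. For the barrier the forecaster argued that the ring and the new cumulene would help, but that cutting a carbon-carbon bond and heading toward the ynol should be costly.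

What has to be fixed before any of this can be checked? The conventions: unless something else is named, an energy here is an electronic energy at B3LYP-D3(BJ)/def2-SVP in the gas phase, and a barrier is counted from the minimum at the reactant end of the path. Also, the bond orders are of Wiberg's kind, in the IAO basis.

Where do the two ring bonds stand on the way up? The calculation gives a point on the reactant side: at 26% of the stretch of the path in which the bonds change the electronic energy at B3LYP-D3(BJ)/def2-SVP in the gas phase is 27.3 kcal/mol above the minimum at the reactant end of the path, with C2-C7 at 1.49 Å (bond order 0.93), N5-C6 at 1.65 Å (0.84).

Where on this stretch is the top? According to the calculation, the transition state lies at 66% of the stretch of the path in which the bonds change. On its placement: the blind forecast that the transition state would be late holds: judged by how far the bond changes have come, the transition state is late.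

What do the two bonds look like on the far side of the top? There the calculation finds that at 75% of the stretch of the path in which the bonds change the electronic energy at B3LYP-D3(BJ)/def2-SVP in the gas phase is 52.2 kcal/mol above the minimum at the reactant end of the path, with C2-C7 at 1.84 Å (bond order 0.45), N5-C6 at 2.48 Å (0.04).

Which bond, then, goes ahead of the other? The calculation finds that N5-C6 is half changed at 48% of the stretch of the path in which the bonds change, and that C2-C7 is half changed at 72% of that stretch. On the sequence: the blind forecast that C2-C7 would change before N5-C6 along the path does not hold: along the path N5-C6 changes before C2-C7.

Does the path pause anywhere between the two cleavages? On that question, the forecast that the path would run in one stage holds: along the path the bonds change in one stage.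

How high is the top? The calculation gives a barrier of 54.0 kcal/mol in electronic energy above the minimum at the reactant end of the path at B3LYP-D3(BJ)/def2-SVP in the gas phase. On the same geometries the second method gives a barrier of 57.6 kcal/mol in electronic energy above the minimum at the reactant end of the path at ωB97M-V/def2-TZVP//B3LYP-D3(BJ)/def2-SVP in the gas phase. As for the height, the blind forecast of 38.0 kcal/mol for the barrier in electronic energy above the minimum at the reactant end of the path at B3LYP-D3(BJ)/def2-SVP in the gas phase came out 16.0 kcal/mol too low.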